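Notes to self, straight off the drawing of `O=C[C:9]([CH:6]=[CH2:1])=[CH2:3].C[C:8](c1ccccc1)=[S:2]>>C[C@:8]1(c2ccccc2)[CH2:1][CH:6]=[C:9](C=O)[CH2:3][S:2]1`: a formyl group sits on C9, an inner carbon of the four-carbon chain, and a methyl group and a phenyl group sit on C8, the thiocarbonyl carbon.

As drawn, from left to right, this step is a hetero-Diels-Alder reaction of a diene with a thiocarbonyl compound.

The diene is an open chain running C1, C6, C9, C3, with double bonds at C1-C6 and C9-C3. Both of its ends, C1 and C3, are methylene ends. C6 carries one hydrogen, and C9 carries the formyl group in place of a hydrogen. That puts the aldehyde carbon directly on the chain, next to C3. The partner is a thioketone: C8 is double-bonded to S2, and its other two bonds go to the methyl carbon and to the ipso carbon of the phenyl ring.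

Two bonds form. C1-C8 joins one methylene end to the thiocarbonyl carbon, and C3-S2 joins the other methylene end to sulfur. C1-C6 drops to a single bond, C9-C3 drops to a single bond, and C8-S2 drops to a single bond. C6-C9 rises to a double bond.

New in the product is a six-membered ring holding one sulfur atom. C8 now bears methyl, phenyl, S2 and C1 and is a stereocentre as drawn, while the formyl group stands on C9, an alkene carbon of the ring.

Counted from the separated molecules: electronic energies, gas phase, geometries from B3LYP-D3(BJ)/def2-SVP throughout.

2.8 kcal/mol at B3LYP-D3(BJ)/def2-SVP, 4.7 kcal/mol at B3LYP-D3(BJ)/def2-TZVP: this step's barrier moves by +1.9 kcal/mol between the two.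

In its class 148 steps are computed alike, median move +3.6 kcal/mol; eight of ten of those steps lie between +2.6 kcal/mol and +4.5 kcal/mol: this step lies under the lower end of that span.

For a next step computed alike, put the B3LYP-D3(BJ)/def2-TZVP barrier at the B3LYP-D3(BJ)/def2-SVP barrier plus the class's median, allowance 1.0 kcal/mol: no fewer than eight of ten counted steps lay within the allowance.

Left as it stands, this step's 2.8 kcal/mol at B3LYP-D3(BJ)/def2-SVP lies 1.9 kcal/mol from its barrier at B3LYP-D3(BJ)/def2-TZVP; counting the median in, the sum is 6.4 kcal/mol, the distance 1.7 kcal/mol: outside the allowance.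

This step is one of the 148 steps counted.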